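Let us write the step on the board and read it slowly: `c1c2c(CN([CH2:8]C2)OCCCCC)ccc1.C1(=O)[N:4](C(=O)c2ccccc21)[O:9]>>c1ccc2c(c1)C[CH:8]N(C2)OCCCCC.c12c(C([N:4](C2=O)[OH:9])=O)cccc1`. The forecaster reasoned that an electrophilic oxygen-centred radical would take H8 from the ring methylene C8. The forecaster was shown the structures, the bonds that change, the method and what was asked, but no number. We can read off the drawing that C8 is bonded to the ring nitrogen, and that nitrogen carries the pentyloxy group.

The forecaster judged that a radical at C8 would get no direct delocalisation into the aromatic ring. Its only stabilisation should come from the neighbouring nitrogen lone pair, through a three-electron interaction. The forecaster argued that the attached oxygen would make that lone pair less available. The carbon-hydrogen bond at C8 should then be weakened only moderately. It should end up close to the oxygen-hydrogen bond formed in the product, or slightly stronger. The forecaster concluded that the step would lie close to thermoneutral, perhaps mildly uphill.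

The polar match should help, since an electron-poor radical would meet an electron-rich carbon beside a donor nitrogen. The forecaster expected part of the weak contacts between the partners to be lost at the more tightly oriented transition state. Loss of soft modes should add a small free energy penalty, and the falling zero-point energy of the moving hydrogen should offset part of it. The forecaster concluded with a single value for the free energy barrier.

A near-thermoneutral transfer should have the hydrogen nearly central. The forecaster reasoned that the larger carbon and the slightly uphill step would place the hydrogen a little closer to O9. The forecaster concluded with one length for C8-H8 and one for H8-O9.

The drawing shows a hydrogen atom transfer to the phthalimide N-oxyl radical.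

For the energies on the board, numbers mean gas-phase free energy (298 K and 1 atm, low modes after Grimme), counted from the two partners' complex. OrbMol v2 (a neural network potential) yielded both geometries and energies. The potential approximates ωB97M-V/def2-TZVPD. Every electronic energy includes a correction from a small network taught on like steps at the potential's target DFT level.

We put down a 6.7 kcal/mol reaction energy between the two end minima, where the products stay together as one complex. At this level, and between these complexes, the step lies further uphill than the forecaster expected. For the climb, the calculation arrives at an activation barrier of 13.6 kcal/mol. The blind forecast of 13.0 kcal/mol for the barrier came out 0.6 kcal/mol too low. The barrier starts from a single arrangement and conformer of the partners, and a lower one may exist.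

Now we turn to the structures. Around O9 we have an N4-O9 distance of 1.25 Å in the path's first minimum, N4-O9 at 1.32 Å in the transition state and N4-O9 at 1.36 Å in the path's last minimum.

Next comes the bond that breaks. The optimised structures have C8-H8 at 1.09 Å in the path's first minimum and C8-H8 at 1.28 Å at the saddle point. The forecast of 1.30 Å for C8-H8 turned out 0.02 Å too long.

The bond that forms remains. On the oxygen side we write H8-O9 at 0.99 Å at the end of the path and H8-O9 at 1.29 Å in the transition state. The guess of 1.20 Å for H8-O9 came out 0.09 Å too short. Thermal terms were taken from the potential without the correction.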